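Look at the structures as drawn: `O[C@]12[C@](CC(C1)[N:5]1CCCCC1)(O)CC=CC2.C(=C)[CH2:8][Br:3]>>[CH2:8]([N+:5]1(C2C[C@]3(CC=CC[C@@]3(C2)O)O)CCCCC1)C=C.[Br-:3]`. N5 carries three carbons and no hydrogen. Two of them belong to its own saturated six-membered ring, and the third is a member of a five-membered ring fused to a six-membered ring with one double bond. Each of the two fusion carbons bears a hydroxyl group, and one methylene group separates each of them from the carbon on N5. C8 is a methylene group with Br3 on one side and a vinyl group on the other.

The step is a displacement of halide from an alkyl halide by a tertiary amine.

One bond forms, N5-C8, and one bond breaks, C8-Br3. In the product N5 bears a formal positive charge and Br3 stands alone as bromide. What has to be known beyond this drawing? Start with the geometry: how long are these two bonds at the saddle point? The transition state shows an N5-C8 distance of 2.00 Å and C8-Br3 at 2.58 Å in the transition state. What are the reference lengths? The calculation gives C8-Br3 measuring 1.96 Å at the reactant end of the path and N5-C8 at 1.52 Å at the path's product end.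

A length leaves open how much bonding each contact carries, and here GFN2-xTB yielded charges and Wiberg bond orders. The saddle point has an N5-C8 bond order of 0.36 in the transition state and a C8-Br3 bond order of 0.43. Which partner supplies the electrons? In the calculation, the substrate has given up charge at the saddle point, and the allyl bromide has taken up charge at the transition state.

One question remains: how high is this step? For the energy, the scale is gas-phase free energy (298 K, 1 atm, low modes treated after Grimme), from the two partners' complex, save where noted.

The origin of structures and energies is a neural network potential, OrbMol v2.

The calculation returns a 31.3 kcal/mol barrier for this step. The barrier rests on a single initial conformer. The potential was built to copy ωB97M-V in def2-TZVPD.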